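Exam question: for the step `CC(C)[C@@H:1]([C:9]#[C:4]C)[O:6][S:7]C>>CC(C)[CH:1]=[C:9]=[C:4](C)[S@:7](C)=[O:6]`, what does a change of level do to the barrier when the optimised structures are kept as they are?

C4-S7 has to form and C1-O6 has to break. In the reactant, C1 carries the isopropyl group, a hydrogen, O6 and C9. C9 is triple-bonded to C4, and C4 carries a methyl group. O6 is bonded to S7, which carries the second methyl group. In the product, C1, C9 and C4 form a chain of two double bonds. C4 carries S7 beside its methyl group, and S7 is double-bonded to O6 and keeps its own methyl group.

As drawn, from left to right, this step is a [2,3]-sigmatropic rearrangement of a propargylic sulfenate to an allenyl sulfoxide.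

At the saddle point the reacting atoms C1, C9, C4, S7 and O6 form a ring of five atoms. That saddle point and the minima on both sides were optimised at B3LYP-D3(BJ)/def2-SVP in the gas phase, and every other level is a single point on those geometries. Two questions are open. What does going to each other level do to the barrier? What barrier then stands at each level?

What follows is electronic energy at B3LYP-D3(BJ)/def2-SVP in the gas phase, with each barrier counted from the reactant at its lowest located minimum, wherever nothing else is named.

Two of the levels share a functional and differ in basis set, and they come first. In electronic energy in the gas phase, the change from B3LYP-D3(BJ)/def2-SVP to M06-2X/6-31G(d)//B3LYP-D3(BJ)/def2-SVP raises the barrier, counted from the reactant at its lowest located minimum, by 8.3 kcal/mol. For the partner of that level, in electronic energy in the gas phase, the change from B3LYP-D3(BJ)/def2-SVP to M06-2X/def2-TZVP//B3LYP-D3(BJ)/def2-SVP raises the barrier, counted from the reactant at its lowest located minimum, by 4.2 kcal/mol.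

Two levels remain, each with another functional on the basis set of the geometry's own level. Taking PBE0-D3(BJ)/def2-SVP here, in electronic energy in the gas phase, the change from B3LYP-D3(BJ)/def2-SVP to PBE0-D3(BJ)/def2-SVP//B3LYP-D3(BJ)/def2-SVP raises the barrier, counted from the reactant at its lowest located minimum, by 1.5 kcal/mol. Taking ωB97X-D/def2-SVP, in electronic energy in the gas phase, the change from B3LYP-D3(BJ)/def2-SVP to ωB97X-D/def2-SVP//B3LYP-D3(BJ)/def2-SVP raises the barrier, counted from the reactant at its lowest located minimum, by 7.3 kcal/mol.

Now the barriers themselves, in the same order of levels: with the saddle point and the minima on both sides kept as optimised at B3LYP-D3(BJ)/def2-SVP, the barrier in electronic energy above the reactant at its lowest located minimum in the gas phase comes to 21.1 kcal/mol at B3LYP-D3(BJ)/def2-SVP, 29.4 kcal/mol at M06-2X/6-31G(d), 25.3 kcal/mol at M06-2X/def2-TZVP, 22.6 kcal/mol at PBE0-D3(BJ)/def2-SVP and 28.4 kcal/mol at ωB97X-D/def2-SVP.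

The reaction energies remain, one level at a time, starting from the geometry's own level. The step comes out with a reaction energy of 8.0 kcal/mol between the reactant and the product, each at its lowest located minimum, in electronic energy at B3LYP-D3(BJ)/def2-SVP in the gas phase. Next stands a reaction energy of 12.7 kcal/mol between the reactant and the product, each at its lowest located minimum, in electronic energy at M06-2X/6-31G(d)//B3LYP-D3(BJ)/def2-SVP in the gas phase. The pair is completed by a reaction energy of 3.2 kcal/mol between the reactant and the product, each at its lowest located minimum, in electronic energy at M06-2X/def2-TZVP//B3LYP-D3(BJ)/def2-SVP in the gas phase. Then comes a reaction energy of 7.1 kcal/mol between the reactant and the product, each at its lowest located minimum, in electronic energy at PBE0-D3(BJ)/def2-SVP//B3LYP-D3(BJ)/def2-SVP in the gas phase. The calculation closes the series with a reaction energy of 10.8 kcal/mol between the reactant and the product, each at its lowest located minimum, in electronic energy at ωB97X-D/def2-SVP//B3LYP-D3(BJ)/def2-SVP in the gas phase. By experiment this kind of rearrangement runs downhill, even where a calculation makes it uphill: in solution, propargylic sulfenates as a rule turn wholly into the allenyl sulfoxides.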